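`C/[N+:6]([CH2-:4])=[CH:2]\C.CS[C:1]#[C:7]C`

The ring to read in this step has five atoms, C1, C7, C2, N6 and C4, and they are labelled in the drawn reaction `C/[N+:6]([CH2-:4])=[CH:2]\C.CS[C:1]#[C:7]C>>CS[C:1]1=[C:7](C)[C@@H:2](C)[N:6](C)[CH2:4]1`. The step drawn here, read from left to right, is a 1,3-dipolar cycloaddition of an azomethine ylide to an alkyne.

On the left stand two molecules. The ylide `[CH2-:4]/[N+:6](C)=[CH:2]/C` is a chain of three atoms, C4, N6 and C2. C4 is a methylene end with a formal minus charge. N6 has the formal plus charge and a methyl group, and a double bond joins it to C2, which bears one hydrogen and a methyl group. The drawing fixes the arrangement about that double bond. The alkyne `C[C:7]#[C:1]SC` has its triple bond between C1 and C7; C1 bears a methylthio group and C7 a methyl group.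

On the right stands one neutral molecule, `CS[C:1]1=[C:7](C)[C@@H:2](C)[N:6](C)[CH2:4]1`, a ring with one nitrogen. Two new bonds close it: C2-C7 forms between the two carbons that bear methyl groups, and C4-C1 forms between the methylene end and the sulfur-bearing carbon of the alkyne. No bond is drawn as lost outright. C2-N6 drops to a single bond, and C7-C1 drops to a double bond. Both formal charges are gone from the drawing, and C2 is now a stereocentre, drawn with one configuration.

The class is one in which two molecules become one; the level is B3LYP-D3(BJ)/def2-SVP in the gas phase, for geometries and harmonic frequencies too; the two reaction energies told here are taken between the separate, relaxed molecules of the two sides, as the product side's energy less the reactant side's. In electronic energy the reaction energy is -88.8 kcal/mol, with zero-point energy -83.3 kcal/mol: this step's correction comes to +5.5 kcal/mol. Zero-point energy is what vibrations hold even at absolute zero; one molecule made from two has more vibrations than the two had together. Leaving the class aside and counting all 22,029 computed steps in which two molecules become one, none larger than 28 non-hydrogen atoms, the corrections have their median at +4.5 kcal/mol; +3.4 kcal/mol to +5.6 kcal/mol holds four in five; for a step whose class is not counted, that gives: electronic reaction energy plus 4.5 kcal/mol, margin 1.1 kcal/mol. That count is mostly of cycloadditions, though, and a whole class of any kind can lie outside its margin. Within the class, over 482 counted steps, the correction has its median at +4.8 kcal/mol; +4.2 kcal/mol to +5.8 kcal/mol holds four of five; the step told here stands inside that range. Knowing the class sharpens the estimate: add 4.8 kcal/mol to the electronic reaction energy of a further step to reach the one with zero-point energy, margin 1.0 kcal/mol, that range's farthest reach from its median; what the margin covers is the correction's spread, not the error of a reaction energy. The coarser rule, worked on this step, gives -84.3 kcal/mol where the calculation has -83.3 kcal/mol: 1.0 kcal/mol apart, inside the coarser rule's margin of 1.1 kcal/mol. The class's rule, worked likewise: -88.8 kcal/mol plus 4.8 kcal/mol gives -84.0 kcal/mol, 0.7 kcal/mol from the computed -83.3 kcal/mol, inside the class's margin of 1.0 kcal/mol; here the class's rule comes nearer.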